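Begin with the rings. You have a benzene ring, and through a single bond it carries the ring nitrogen of a benzimidazole, itself a benzene ring fused to an imidazole ring: `O=C(c1c[c:2]([c:7](-[n:8]2[c:1]3[cH:5]cccc3n[cH:6]2)[cH:3]c1C)[S:9](C)(=O)=[O:10])N=C(N)N`. Around the first benzene ring you also find a methyl group, a methylsulfonyl group and a carbonyl group whose carbon leads on through a nitrogen to a guanidine unit. The carbon bearing that carbonyl group lies across the ring from C7, and the methyl group sits on the neighbour of C3.

Which part moves? The single bond N8-C7 acts as the axle, and the benzimidazole swings about it against the benzene ring. No bond forms or breaks: this is a biaryl-type turn through the plane. What stands on each side of that axle? Around N8-C7, C1 belongs to a fused ring, C6 bears a hydrogen, C2 bears a sulfonyl group and C3 bears a hydrogen. The energies and geometries were taken from the neural network potential OrbMol v2.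

Which edges meet on the way through? Going through the plane brings C1 past C3 and C6 past C2. A second flat form, C1 beside C2, was left out.

How far must the rings swing? At the start the twist of one ring against the other is about 55°, at the saddle point 2°, at the end about 55°. The dihedral angle C1-N8-C7-C2 is 178° at the saddle point.

Where do the atoms come together? Follow the labels first: H5 rides on the neighbour of C1 in the fused benzene ring, H6 is the atom on C6, and O10 is one of the oxygens on S9. At the transition state, where C1 meets C3, H5···H3 is down to 1.68 Å. On the edge where C6 faces C2, the closest contact at the saddle point is H6···O10 at 2.20 Å.

Does the frame around the axle give way? N8-C7 keeps the value 1.41 Å from start to end. The angle C6-N8-C7 passes from 128° at the start to 127° at the saddle point and to 128° at the end.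

And the sulfonyl group, does it sit still? A turn about C2-S9 comes with the motion. The potential stands in for ωB97M-V with def2-TZVPD.

What does the whole passage cost you? Barriers start from the starting form, as gas-phase electronic energy, except where stated. You pay a 12.2 kcal/mol barrier in electronic energy to reach the saddle point. The path was traced from a single initial conformer. The same passage carries 13.4 kcal/mol as the free energy of activation at 298 K (low modes treated after Grimme).

Where does the walk finish? Start and end share one drawing, with every bond in its place. The end lies at 0.2 kcal/mol in electronic energy against the start, which counts as level. In free energy at 298 K the end lies at 0.1 kcal/mol against the start.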